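The bonds to be made and broken are read from the labelled reaction `C[C@H:4]1[CH:3]=[C:9](C=O)[CH2:8][S:5]1(=O)=O>>C/[CH:4]=[CH:3]\[C:9](C=O)=[CH2:8].O=[S:5]=O`. Two bonds break, C4-S5 and C8-S5, and S5 departs with its two oxygens as `O=[S:5]=O`. No new pair of atoms becomes bonded; the remaining changes lie within the carbon chain. C4-C3 rises to a double bond. C9-C8 rises to a double bond. C3-C9 drops to a single bond. The drawn reactant is a five-membered ring of S5, C4, C3, C9 and C8, in which C4 bears the methyl group, C9 bears the aldehyde group and C8 is the methylene carbon. Both groups stay on their carbons in the diene `C=C(C=O)/C=C\C`. As drawn, from left to right, this step is a cheletropic loss of sulfur dioxide from a 3-sulfolene to a diene.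

The saddle point and the minima on both sides were optimised at B3LYP-D3(BJ)/def2-SVP in gas phase, and every other level in this account is a single point on those geometries. How high is the barrier at each level? What energy separates the two sides of the step? How far does each single point lie from the geometry's own level? Energies are given in electronic energy at B3LYP-D3(BJ)/def2-SVP in the gas phase, unless something else is named, and a barrier is counted from the reactant at its lowest located minimum.

For the reactant on its way to the saddle point, the optimisation level itself yields a barrier in electronic energy above the reactant at its lowest located minimum at B3LYP-D3(BJ)/def2-SVP in the gas phase that comes to 23.2 kcal/mol. The next single point brings a barrier in electronic energy above the reactant at its lowest located minimum at B3LYP/6-31G(d)//B3LYP-D3(BJ)/def2-SVP in the gas phase that comes to 26.4 kcal/mol. The remaining single point gives a barrier in electronic energy above the reactant at its lowest located minimum at B3LYP-D3(BJ)/6-31G(d)//B3LYP-D3(BJ)/def2-SVP in the gas phase that comes to 26.2 kcal/mol.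

The second question sets the reactant against the diene and sulfur dioxide as two separate molecules. The optimisation level yields a reaction energy in electronic energy between the separate, relaxed molecules of the two sides at B3LYP-D3(BJ)/def2-SVP in the gas phase that comes to 12.6 kcal/mol. The next single point brings a reaction energy in electronic energy between the separate, relaxed molecules of the two sides at B3LYP/6-31G(d)//B3LYP-D3(BJ)/def2-SVP in the gas phase that comes to 8.9 kcal/mol. The remaining single point gives a reaction energy in electronic energy between the separate, relaxed molecules of the two sides at B3LYP-D3(BJ)/6-31G(d)//B3LYP-D3(BJ)/def2-SVP in the gas phase that comes to 16.0 kcal/mol.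

The barriers can now be set against the optimisation level, one single point at a time. For the first of them, in electronic energy in the gas phase, the change from B3LYP-D3(BJ)/def2-SVP to B3LYP/6-31G(d)//B3LYP-D3(BJ)/def2-SVP raises the barrier, counted from the reactant at its lowest located minimum, by 3.2 kcal/mol. For the second, in electronic energy in the gas phase, the change from B3LYP-D3(BJ)/def2-SVP to B3LYP-D3(BJ)/6-31G(d)//B3LYP-D3(BJ)/def2-SVP raises the barrier, counted from the reactant at its lowest located minimum, by 3.0 kcal/mol. Outside that comparison, ωB97M-V/def2-TZVP, which benchmarks usually find more accurate, gives this step a barrier of 38.2 kcal/mol on the same geometries. For steps of this kind ωB97M-V/def2-TZVP puts the reaction energy about 5 kcal/mol higher than B3LYP-D3(BJ)/6-31G(d) does, which would make it about +21 kcal/mol for this step.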